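Good morning, and eyes on the board. You have `[H]/N=C\[N+:5](C)([O-:8])[CH:1](C)C>>[H]/N=C\[N:5](C)[O:8][CH:1](C)C` in front of you, and we call it the first reaction. Begin with its three named atoms. N5 is a nitrogen with four single bonds and a formal plus charge: it carries a methyl group, the oxygen O8, the carbon C1 and a further carbon that is double-bonded to a second nitrogen. That further carbon and that second nitrogen bear one hydrogen each. O8 is an oxygen with one single bond, to N5, and a formal minus charge. C1 is the middle carbon of an isopropyl group: it bears one hydrogen and two methyl groups, and its fourth bond goes to N5. The molecule as a whole is neutral, with the plus and the minus on neighbouring atoms.

Now look across the arrow. C1 has left N5 and is bonded to O8. C1-O8 forms, and in the same step C1-N5 breaks. The isopropyl group has moved over by one atom, from the nitrogen to the oxygen next door, and it takes its hydrogen and both of its methyl groups along. The nitrogen-oxygen bond remains on both sides of the arrow, and the methyl group on N5 and the carbon-nitrogen double bond are untouched. What is there at the end that was missing at the start? A carbon-oxygen bond, an oxygen with two single bonds, and an N5 with three bonds; both formal charges are gone. Every bond to hydrogen in this molecule, on the methyl groups, on C1, on the double-bonded carbon and on the second nitrogen, stands on both sides of the arrow.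

`C[CH:7](NC(O)[CH:10]=[CH2:12])[OH:2]>>C[C:7](NC(O)[CH2:10][CH3:12])=[O:2]` is the second reaction, and it has six named atoms. C7 is a carbon with four different neighbours: a methyl group, a nitrogen, the hydrogen H7 and the oxygen O2. O2 is a hydroxyl oxygen, and H2 is its hydrogen. C10 and C12 are the two carbons of a carbon-carbon double bond, a vinyl group: C10 bears one hydrogen and C12 is the methylene end with two. The chain between them runs from C7 through the nitrogen, which bears a hydrogen, to a carbon with a hydroxyl group of its own and one hydrogen, and from that carbon on to C10. That gives you two carbons with a hydroxyl group, one on each side of the nitrogen, and a vinyl group at one end of the chain.

What happens to H7 and H2? Each leaves its atom and is bonded at the end to a carbon of the vinyl group. C7-H7 breaks and C10-H7 forms; O2-H2 breaks and C12-H2 forms. In the same step C7-O2 rises to a double bond and C10-C12 drops to a single bond. Walk around the reacting atoms and you pass C7, H7, C10, C12, H2 and O2: at the transition state they form a ring of six atoms. At the end C7 bears the methyl group, the nitrogen and a double bond to O2. That end of the molecule is now an amide. C10 and C12 now belong to an ethyl group, with C12 as its methyl end. The other hydroxyl group, its carbon and the nitrogen with its hydrogen are untouched. Two hydrogens have gone from one end of the chain to the other, and one double bond has taken the place of another.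

Read the two drawings against each other. Each has eight atoms other than hydrogen, and in each the product is an isomer of the reactant. The first drawing has two nitrogens and one oxygen, the second one nitrogen and two oxygens. The first has formal charges in its reactant, the second has none on either side of the arrow. In the first a carbon-nitrogen double bond goes through untouched; in the second a carbon-carbon double bond is lost and a carbon-oxygen double bond appears. A whole isopropyl group travels in the first, and two single hydrogens travel in the second. Two bonds form and two break in the second, and two further bonds change their order, against one forming and one breaking in the first. Put the two lists of changing bonds next to each other, and one or more of the bonds that form or break in the second reaction end at a hydrogen atom, in the first reaction none does; both start from one molecule and end as one; the two are paired because their electronic barriers lie within 5.0 kcal/mol, their heavy atoms within three, they share no molecule and are not of one class.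

All barriers here stand at ωB97M-V/def2-TZVP on geometries from B3LYP-D3(BJ)/def2-SVP in the gas phase; each barrier is counted from the minimum at the reactant end of the path. Zero-point and thermal terms come from a frequency calculation at B3LYP-D3(BJ)/def2-SVP, at 298.15 K.

From electronic energy to free energy, the first reaction's barrier in kcal/mol reads 51.6 (electronic energy), 49.2 (zero-point energy added), 49.5 (enthalpy), 48.9 (free energy, harmonic, 1 atm), 48.8 (free energy, low modes after Grimme, 1 M).

The barrier of the second reaction, kind by kind, in kcal/mol: 52.3 (electronic energy), 47.1 (with zero-point energy), 46.5 (enthalpy), 48.0 (free energy, harmonic, 1 atm), 47.9 (free energy, low modes after Grimme, 1 M).

From 1 atm to 1 M neither free-energy barrier moves: in each reaction one species becomes one saddle point. The low modes' treatment after Grimme moves the first reaction's barrier by about 0.0 and the second's by about -0.1 kcal/mol in the last step, apart from the standard state.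

The two barriers lie within 1.0 kcal/mol of each other at both ends of the series, in electronic energy and in free energy (low modes after Grimme, 1 M). Zero-point energy gives +2.8, the step to enthalpy +0.9, the step to free energy -2.1 and the last step 0.0 kcal/mol to the first reaction's barrier less the second's: in sum +1.6 kcal/mol, from -0.7 kcal/mol in electronic energy to +0.9 kcal/mol in free energy (low modes after Grimme, 1 M); a plus raises the first reaction's barrier against the second's. Of the four steps zero-point energy moves the gap most; that step leads in 74 of every 100 pairs of this kind (a hydrogen at the changing bonds in one reaction alone; both from one molecule to one) drawn as this one is, computed alike, in which one step leads at all; what zero-point energy gives, the step to free energy takes back in part. With zero-point energy the second reaction's barrier changes by -5.2 and the first reaction's by -2.4 kcal/mol: the lower step, by 2.8 kcal/mol, is the second reaction's.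

Go back to the reactant of the second reaction as drawn: C7-H7 sits on the carbon that bears the methyl group, the nitrogen and O2. The first reaction has twelve modes above 2,500 cm-1 in the reactant and twelve at the saddle point; the second has eleven and nine; in both the first count equals the number of bonds to hydrogen atoms; in the second reaction two bonds to hydrogen break, C7-H7 and O2-H2, and two such modes are missing at the saddle point; in the first reaction none breaks and none is missing. Both drawings have hydrogens on carbon and on nitrogen, and the calculation parts the stretches of their bonds from everything else, reaction by reaction: the first reaction's zero-point step has -0.6 from the modes above 2,500 cm-1 and -1.8 kcal/mol from all other modes together, the second's -9.7 and +4.5 kcal/mol: the part of the modes above 2,500 cm-1 is the lower in the second reaction, by 9.1 kcal/mol.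

Our two drawings stand side by side once again, the travelling isopropyl group on one and the two travelling hydrogens on the other: in this pair, as in 79 of 100 of its kind, the lower zero-point step is that of the reaction with a hydrogen among the atoms whose bonds form or break; here every pair of the kind is counted, whichever step leads, and only the two zero-point steps are compared. The modes above 2,500 cm-1 are the stretches of the bonds to hydrogen; in the second reaction the two bonds to hydrogen that break have no such stretch at the saddle point, and these stretches' zero-point energy comes off the barrier; the modes above 2,500 cm-1 put 9.1 kcal/mol between the two zero-point steps, and all other modes together take back 6.3 kcal/mol of it.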